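`CC/[CH:4]=[CH:3]\[O:9][CH2:2][CH:1]=[CH2:8]`

Groups on the reacting atoms, read off the drawing: C4 carries an ethyl group and one hydrogen and is double-bonded to C3. C3 carries one hydrogen and O9. O9 links C3 to C2, a methylene. C2 is bonded to C1, which carries one hydrogen, and C1 is double-bonded to C8, a bare terminal methylene. The ethyl group is the one substituent on the whole chain; every other carbon in it holds hydrogens alone. The double bond between C3 and C4 is drawn with the ethyl group and O9 on the same side. So the reactant, `CC/[CH:4]=[CH:3]\[O:9][CH2:2][CH:1]=[CH2:8]`, is an open-chain ether with a carbon-carbon double bond on each side of the oxygen, one directly on O9 and one a methylene away.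

Along the chain, C4, C3, O9, C2, C1 and C8 make six atoms in a row, and the two end atoms, C4 and C8, are the carbons that meet. In this step C4-C8 forms and O9-C2 breaks, and at the transition state the six reacting atoms form a ring. In the same step C3-O9 rises to a double bond, C2-C1 rises to a double bond, C4-C3 drops to a single bond and C1-C8 drops to a single bond.

The product, `[CH2:2]=[CH:1][CH2:8][C@@H:4]([CH:3]=[O:9])CC`, is an open-chain aldehyde. C3 keeps its hydrogen and is now the aldehyde carbon, with O9 as its oxygen. C4 is now a stereocentre, drawn with four different partners: its hydrogen, the ethyl group, the aldehyde carbon C3 and the methylene C8. The ethyl group stays on C4. C8, the terminal methylene of the reactant, now links C4 to C1, and C2, the carbon that held the oxygen, is now the terminal methylene, double-bonded to C1. The three-carbon unit has turned end for end.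

As drawn, this reaction is a Claisen-type [3,3]-sigmatropic rearrangement of an allyl vinyl or allyl aryl ether, sulfide or amine; a card of that class is counted over 51 such reactions that we have computed ourselves, each with a path that joins its two ends; all of them are computed here along the path that passes through a chair-shaped saddle point, start from a 1-substituted allyl vinyl ether, and vary in the (Z) group on the end carbon of the vinyl part. At ωB97M-V/def2-TZVP//B3LYP-D3(BJ)/def2-SVP in the gas phase, all energies are electronic; a barrier counts from the minimum at the reactant end of the path. The card's median barrier is 31.1 kcal/mol, and eight of ten of its barriers lie between 29.6 kcal/mol and 32.0 kcal/mol. Tried on its own members, each left out in turn, the median of the others misses the calculated barrier by 0.8 kcal/mol on the mean; 94% of these estimates lie within two kcal/mol. This reaction's own estimate, made without it, is 31.2 kcal/mol. The barrier from the calculation itself is 31.1 kcal/mol. Among the card's barriers this one lies inside the span that holds eight of ten. The estimate came out 0.1 kcal/mol too high, a miss smaller than the card's mean error of 0.8 kcal/mol. At the saddle point, for C4-C8 the card's middle eight tenths run from 2.38 Å to 2.48 Å, the card's estimate is 2.42 Å, the calculated length 2.39 Å; for O9-C2 the card's middle eight tenths run from 1.93 Å to 2.01 Å, the card's estimate is 1.98 Å, the calculated length 1.93 Å. The saddle point is central, judged by how far the bond changes have come.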